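`Clc1ccc([C:3]2=[CH:1][CH2:9][CH2:6]2)cc1>>Clc1ccc([C:3]([CH:1]=[CH2:9])=[CH2:6])cc1`

`O=C(C(F)(F)F)[C:3]1=[CH:1][CH2:9][CH2:6]1>>O=C(C(F)(F)F)[C:3]([CH:1]=[CH2:9])=[CH2:6]`

As drawn, from left to right, either reaction is an electrocyclic ring opening of a cyclobutene.

One change separates the two structures: the group on C3. The 4-chlorophenyl member carries a benzene ring with chlorine para to the point of attachment, bonded to C3 through a ring carbon. The trifluoroacetyl member carries a ketone carbonyl, bonded to C3 through its carbon, with a trifluoromethyl group on the other side of that carbonyl.

The rest is shared. Each reactant is a cyclobutene, a four-membered carbon ring of C3, C1, C9 and C6, with the double bond between C3 and C1. C1 holds one hydrogen; C9 and C6 are methylene carbons.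

In both reactions C9-C6 breaks, and no new pair of atoms becomes bonded. C1-C3 drops to a single bond, C9-C1 rises to a double bond, and C3-C6 rises to a double bond.

The varied group stands on C3. C3 keeps all its neighbours and is joined to C6, one end of the breaking bond, so the group is attached next to C9-C6, on the atom shared by C1-C3 and C3-C6.

The products are open-chain dienes: C6 and C9 are methylene ends, C3 and C1 are the inner carbons, and each group remains on C3.

A barrier means, for both members, the height above the reactant at its lowest located minimum; all barriers here are electronic energies from one level, B3LYP-D3(BJ)/def2-SVP; no structure is optimised anew in the solvent model: the geometries are the gas-phase ones; at 1.0 kcal/mol or less a gap counts as too close to call.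

In the gas phase, the 4-chlorophenyl member has a barrier of 35.5 kcal/mol and the trifluoroacetyl member one of 34.1 kcal/mol: the two lie 1.4 kcal/mol apart, and the trifluoroacetyl member has the lower barrier.

For the 4-chlorophenyl member the barrier in a conductor-like polarizable continuum model of acetonitrile is 35.4 kcal/mol, for the trifluoroacetyl member it is 33.6 kcal/mol, a gap of 1.8 kcal/mol with the trifluoroacetyl member as the lower.

The 4-chlorophenyl member's barrier moves by -0.1 kcal/mol from the gas phase to the conductor-like model of acetonitrile, the trifluoroacetyl member's by -0.5 kcal/mol; with its sign, as the trifluoroacetyl member's barrier less the 4-chlorophenyl member's, the gap reads -1.4 kcal/mol and then -1.8 kcal/mol: a move of 0.4 kcal/mol.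

With 177 pairs of 120 reactions of this class counted, the sizes of the moves have these medians: 0.2 kcal/mol for a barrier, 0.2 kcal/mol for a gap; for eight of ten gaps the move is 0.4 kcal/mol or less; of the 110 pairs whose gap is called in the gas phase, the order in the conductor-like model of acetonitrile is the same in 108, the reverse in none and too close to call in 2; this pair is among those counted.

With a further pair of the class in view, the gap in the gas phase carries over to the conductor-like model of acetonitrile as it is, within 0.4 kcal/mol in eight cases of ten; a barrier's own median move, 0.2 kcal/mol, does not exceed a gap's 0.2 kcal/mol; what is counted is what the change of medium does to a pair's gap, not the error of the continuum model.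

For this pair the gap's move is 0.4 kcal/mol: within the 0.4 kcal/mol that covers eight cases of ten; the order of the two holds, with the trifluoroacetyl member the lower in the gas phase as in the conductor-like model of acetonitrile.

How often such an estimate holds was counted on some computed cases of the class; for further cases it may hold less often.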